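The forecaster thought first of the methoxy group and the amide group on the two molecules. The step as drawn is `CO[C:8](=[CH2:6])/[CH:4]=[CH:5]/C.NC(=O)[CH:9]=[CH2:2]>>CO[C:8]1=[CH:4][C@H:5](C)[CH2:2][C@H:9](C(N)=O)[CH2:6]1`. As drawn, from left to right, this step is a Diels-Alder reaction. Partner A is `[CH2:6]=[C:8](/[CH:4]=[CH:5]/C)OC`, which bears C4, C5, C6 and C8, and partner B is `[CH2:2]=[CH:9]C(N)=O`, which bears C2 and C9. Read along its chain, partner A runs C6, C8, C4, C5, with the methoxy group on C8 and a methyl group on C5, and its double bonds are C6-C8 and C4-C5. Partner B has its double bond between C9 and C2, with the amide group on C9. In the drawn product C6-C9 and C5-C2 are the two new bonds, C8-C4 rises to a double bond, and C6-C8, C4-C5 and C9-C2 each drop to a single bond. A six-membered ring closes, and it keeps the methoxy group, the methyl group and the amide group as its substituents.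

The forecaster reasoned that the methoxy group would raise the electron density of the four-carbon unit of partner A. It argued that the amide group would pull density out of the alkene of partner B. The forecaster concluded that the two partners would be polarised toward each other. Yet the bonds asked about should work against that polarisation. The forecaster judged that the methoxy group would make C6 the most nucleophilic end of its chain. It reasoned that the amide group would make C2 the most electrophilic alkene carbon. The forecaster argued that joining C6 to C9 would pair the strongest donor end with the weaker acceptor end. The methyl group on C5 should also get in the way at the other forming bond. The forecaster expected both effects to push the barrier above what the opposite pairing would cost.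

The same reasoning led to the two lengths. The forecaster expected C6-C9 to be the shorter forming bond, since the large donor coefficient at C6 should help it. It expected C5-C2 to be the longer one, since the methyl group and the weaker donor character of C5 should hold it back. The forecaster also pictured a central transition state. Neither forming bond should be very short there, and the new double bond between C8 and C4 should be only partly formed.

Now for the calculation, which looks at the endo path, with the amide carbonyl group s-cis to the C9-C2 double bond and the reacting atoms forming a ring of six atoms. The saddle point carries a single imaginary frequency of 461i cm-1, and the path has a single stage. At the methylene end of partner A, the optimised structure has C6-C9 measuring 2.37 Å at the transition state; the forecast of 2.14 Å for C6-C9 was 0.23 Å too short. At the methyl-bearing end the structure has C5-C2 measuring 2.17 Å, and the forecast of 2.36 Å for C5-C2 was 0.19 Å too long. At the close of the path the ring has C6-C9 measuring 1.56 Å at the product end of the path and C5-C2 measuring 1.55 Å.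

Lengths give one view of the saddle point, and electron sharing gives another. For that, by bond order is meant the Wiberg bond order in the IAO basis, by charge the IAO charge, at B3LYP-D3(BJ)/def2-SVP. The computed structure has C6-C9 with a bond order of 0.30 at the transition state and C5-C2 with a bond order of 0.39. Within the old frameworks it has C8-C4 with a bond order of 1.31, C6-C8 with a bond order of 1.45 and C4-C5 with a bond order of 1.47, along with C9-C2 with a bond order of 1.49. C6-C9 has covered 30% of the way to its product bond order, and C5-C2 has covered 39% of the way to its product bond order. The two forming bonds have made 35% of their change in bond order on average. As to the look of the saddle point, the blind forecast that the transition state would be central does not hold: the transition state is early.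

That leaves the energy. Here the level is ωB97M-V/def2-TZVP//B3LYP-D3(BJ)/def2-SVP in the gas phase, energies are told in electronic energy and a barrier is measured from the separated molecules, save where something else is named. Over the whole step the calculation has a reaction energy that comes to -45.3 kcal/mol between the separate, relaxed molecules of the two sides, in electronic energy at ωB97M-V/def2-TZVP//B3LYP-D3(BJ)/def2-SVP in the gas phase. The cost of reaching the saddle point can be split between the partners. The electronic distortion energy of partner A at B3LYP-D3(BJ)/def2-SVP in the gas phase, 24.2 kcal/mol, is larger than that of partner B, 8.5 kcal/mol. Against these two costs stands an electronic interaction energy of -20.6 kcal/mol between the two distorted partners at the transition state at B3LYP-D3(BJ)/def2-SVP in the gas phase. The 24.2 kcal/mol of electronic energy to distort partner A, the 8.5 kcal/mol of electronic energy to distort partner B and the electronic interaction energy of -20.6 kcal/mol between them add up to the barrier of 12.1 kcal/mol in electronic energy above the separated molecules at B3LYP-D3(BJ)/def2-SVP in the gas phase. The climb that decides the step comes out as a barrier of 19.7 kcal/mol above the separated molecules, in electronic energy at ωB97M-V/def2-TZVP//B3LYP-D3(BJ)/def2-SVP in the gas phase; the blind forecast of 19.0 kcal/mol for the barrier in electronic energy above the separated molecules at ωB97M-V/def2-TZVP//B3LYP-D3(BJ)/def2-SVP in the gas phase was 0.7 kcal/mol too low, which counts as a hit.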